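The drawing `Brc1ccc([C:8]#[N+:5][S-:9])cc1.CS[CH:2]=[CH2:6]>>CS[C@@H:2]1[C:8](c2ccc(Br)cc2)=[N:5][S:9][CH2:6]1` shows which groups stand at the reacting atoms. As drawn, from left to right, this step is a 1,3-dipolar cycloaddition of a nitrile sulfide to an alkene. On the left stand two molecules. The first, `[S-:9][N+:5]#[C:8]c1ccc(Br)cc1`, is the nitrile sulfide: C8 carries an aryl group, a benzene ring with bromine para to C8, and is drawn triply bonded to N5, which bears the formal positive charge, while the terminal S9 bears the formal negative charge. The second, `[CH2:6]=[CH:2]SC`, is methyl vinyl sulfide: C2 carries one hydrogen and, through its sulfur, the methylsulfanyl group, and C6 is a methylene end, drawn doubly bonded to C2. On the right stands one molecule, `CS[C@H:2]1[CH2:6][S:9][N:5]=[C:8]1c1ccc(Br)cc1`, a dihydroisothiazole with no formal charge. Its five-membered ring consists of C2, C8, N5, S9 and C6. The new bonds are C8-C2 and S9-C6. No link between two atoms is lost in the drawing. C2-C6 drops to a single bond, and C8-N5 is drawn as a double bond on the right. C2 is a stereocentre in the product, drawn with one configuration. One set of geometries, optimised at B3LYP-D3(BJ)/def2-SVP, serves both levels; by reaction energy is meant the difference between the separate, relaxed molecules of the two sides; the energies are electronic, in the gas phase. This step's reaction energy reads -44.8 kcal/mol at B3LYP-D3(BJ)/def2-SVP and -40.4 kcal/mol at B3LYP-D3(BJ)/def2-TZVP; that is a shift of +4.4 kcal/mol. Over 792 counted steps of this class, shifts run from +2.7 kcal/mol to +4.7 kcal/mol in eight cases of ten, with a median of +3.6 kcal/mol; among those counted, this step lies inside that span. For a further step of this class, the class's rule gives its reaction energy at B3LYP-D3(BJ)/def2-TZVP as the one at B3LYP-D3(BJ)/def2-SVP plus 3.6 kcal/mol, allowing 1.1 kcal/mol, as far as that span reaches from the median; it is the shift's spread that the margin measures: how near either level comes to the true value is another matter. Applied to this step, the rule turns -44.8 kcal/mol into -41.2 kcal/mol (plus 3.6 kcal/mol), against -40.4 kcal/mol at B3LYP-D3(BJ)/def2-TZVP; the difference, 0.8 kcal/mol, is inside the margin. On the same geometries the more reliable ωB97M-V/def2-TZVP gives this step a reaction energy of -51.4 kcal/mol.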